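I begin with the dipole: `[CH2:5]=[N+:2]([O-:1])CC(=O)OC`. N2 carries a formal plus charge and O1 a formal minus charge. C5 is a methylene end, double-bonded to N2, with two hydrogens on it. O1 has N2 as its one neighbour. The third group on N2 is a methylene that holds a methyl ester, and that ester group sits one carbon away from N2. The dipole's two reacting ends are O1 and C5.

Now the alkene, in the methyl member: `[CH2:6]=[CH:8]C`. C6 is its methylene end. C8 is its inner carbon, and the methyl group sits directly on C8. I write the step out whole: `COC(=O)C[N+:2](=[CH2:5])[O-:1].C[CH:8]=[CH2:6]>>COC(=O)C[N:2]1[CH2:5][C@H:8](C)[CH2:6][O:1]1`. Reading it, I see two bonds form, C5-C8 and O1-C6. C5-N2 drops to a single bond. C8-C6 drops to a single bond too. The reacting atoms form a ring of five atoms at the transition state. I fix that as my frame.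

What differs from member to member? Only the group on C8. The dipole stays the same throughout. The varied group stands directly on an atom of a forming bond, and that is where I look.

I sort the partners by the atom that touches C8. A carbon touches it in three of them: the methyl group, the trifluoromethyl group in `[CH2:6]=[CH:8]C(F)(F)F` and the formyl group in `[CH2:6]=[CH:8]C=O`. Nitrogen touches it in the nitro group of `[CH2:6]=[CH:8][N+](=O)[O-]`. Oxygen touches it in the methoxy group of `[CH2:6]=[CH:8]OC`. Selenium touches it in the methylseleno group of `[CH2:6]=[CH:8][Se]C`. A second sort cuts across the first. The formyl and nitro groups each have a double bond to oxygen on the atom next to C8. The methoxy and methylseleno groups each put a two-coordinate atom with a methyl on it next to C8. The methyl and trifluoromethyl groups put a saturated carbon there, with three hydrogens in one and three fluorines in the other.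

Before any number, I set down what a forecaster expected from the structures alone. The forecaster reasoned that the dipole would be the nucleophilic partner, with O1 as its most electron-rich end. It reasoned that the barrier would hang on how well the alkene could accept electrons at C6 and how well the group on C8 could stabilise the partial charge at C8. The forecaster expected the nitro group to sit lowest as the stronger acceptor, with the formyl group next. The forecaster thought that the trifluoromethyl group would act by induction alone, and it expected a place behind those two. The forecaster argued that selenium would lend some acceptor character, and it expected the methylseleno member to react somewhat more readily than the methyl member. The forecaster judged that the methyl member would have no useful activation. The forecaster reasoned that the methoxy group would enrich C6 as a strong donor, and it expected the highest barrier of the six there.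

Time for numbers. What follows is electronic energy at ωB97M-V/def2-TZVP on geometries from B3LYP-D3(BJ)/def2-SVP in the gas phase, with each barrier counted from the separated molecules, wherever nothing else is named. The members are compared by their exo transition states, and the endo ones are left out.

The blind forecast that the barriers would rise in the order the nitro member, the formyl member, the trifluoromethyl member, the methylseleno member, the methyl member and the methoxy member holds as far as the calculation tells them apart: in rising order of the barrier in electronic energy above the separated molecules at ωB97M-V/def2-TZVP//B3LYP-D3(BJ)/def2-SVP in the gas phase: the nitro member, 4.9 kcal/mol; the formyl member, 7.2 kcal/mol, and the trifluoromethyl member, 8.1 kcal/mol, about the same; the methylseleno member, 13.5 kcal/mol, and the methyl member, 13.6 kcal/mol, about the same; the methoxy member, 17.9 kcal/mol.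

The whole series spans a range of 13.0 kcal/mol between the lowest and the highest value of the barrier in electronic energy above the separated molecules at ωB97M-V/def2-TZVP//B3LYP-D3(BJ)/def2-SVP in the gas phase in the series. With the geometry method alone I get a range of 12.5 kcal/mol between the lowest and the highest value of the barrier in electronic energy above the separated molecules at B3LYP-D3(BJ)/def2-SVP in the gas phase in the series.

Now I take the other quantities one at a time. Does the C5-C8 distance at the transition state go along with the barrier? I read off a C5-C8 distance of 2.30 Å at the transition state of the nitro member, a C5-C8 distance of 2.27 Å at the transition state of the formyl member and a C5-C8 distance of 2.24 Å at the transition state of the trifluoromethyl member. The remaining three partners give a C5-C8 distance of 2.18 Å at the transition state of the methylseleno member, a C5-C8 distance of 2.17 Å at the transition state of the methyl member and a C5-C8 distance of 2.11 Å at the transition state of the methoxy member.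

Among the six members, in every pair that differs in both, the lower barrier in electronic energy above the separated molecules at ωB97M-V/def2-TZVP//B3LYP-D3(BJ)/def2-SVP in the gas phase goes with the longer C5-C8 distance at the transition state; in one further pair the barrier differs though that distance does not.

Now the other forming bond, O1-C6. In rising order of the length of O1-C6 at the transition state: the nitro member, 1.95 Å; the formyl member, 1.99 Å; the trifluoromethyl member, 2.08 Å, and the methoxy member, 2.09 Å, and the methylseleno member, 2.10 Å, about the same; the methyl member, 2.15 Å.

Among the six members, in nine of the ten pairs that differ in both, the lower barrier in electronic energy above the separated molecules at ωB97M-V/def2-TZVP//B3LYP-D3(BJ)/def2-SVP in the gas phase goes with the shorter O1-C6 distance at the transition state, in the other one with the longer; in three further pairs the barrier differs though that distance does not.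

Now I turn to the reaction energies. For the methyl partner I note a reaction energy of -35.1 kcal/mol in electronic energy between the separate, relaxed molecules of the two sides at ωB97M-V/def2-TZVP//B3LYP-D3(BJ)/def2-SVP in the gas phase for the methyl member. Selenium on C8 gives a reaction energy of -35.2 kcal/mol in electronic energy between the separate, relaxed molecules of the two sides at ωB97M-V/def2-TZVP//B3LYP-D3(BJ)/def2-SVP in the gas phase for the methylseleno member. Oxygen on C8 gives a reaction energy of -32.9 kcal/mol in electronic energy between the separate, relaxed molecules of the two sides at ωB97M-V/def2-TZVP//B3LYP-D3(BJ)/def2-SVP in the gas phase for the methoxy member. The formyl group brings a reaction energy of -33.9 kcal/mol in electronic energy between the separate, relaxed molecules of the two sides at ωB97M-V/def2-TZVP//B3LYP-D3(BJ)/def2-SVP in the gas phase for the formyl member. The nitro group brings a reaction energy of -37.2 kcal/mol in electronic energy between the separate, relaxed molecules of the two sides at ωB97M-V/def2-TZVP//B3LYP-D3(BJ)/def2-SVP in the gas phase for the nitro member. The trifluoromethyl group brings a reaction energy of -38.9 kcal/mol in electronic energy between the separate, relaxed molecules of the two sides at ωB97M-V/def2-TZVP//B3LYP-D3(BJ)/def2-SVP in the gas phase for the trifluoromethyl member.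

Among the six members, in nine of the twelve pairs that differ in both, the lower barrier in electronic energy above the separated molecules at ωB97M-V/def2-TZVP//B3LYP-D3(BJ)/def2-SVP in the gas phase goes with the lower reaction energy between the separate, relaxed molecules of the two sides, in the other three with the higher; in one further pair the barrier differs though the reaction energy does not.

Next I turn to the forming bonds themselves. The bond orders are of Wiberg's kind, in the IAO basis, at B3LYP-D3(BJ)/def2-SVP. The transition state of the methoxy member is central, and the two forming bonds have made 42% of their change in bond order on average at the transition state of the methoxy member. The transition state of the nitro member is early, and the two forming bonds have made 37% of their change in bond order on average at the transition state of the nitro member. The transition state of the trifluoromethyl member is early, and the two forming bonds have made 36% of their change in bond order on average at the transition state of the trifluoromethyl member.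

How evenly do the two forming bonds move? I set down a synchronicity of 0.83 at the transition state of the nitro member, a synchronicity of 0.88 at the transition state of the formyl member and a synchronicity of 0.93 at the transition state of the methyl member. The other three partners give a synchronicity of 0.94 at the transition state of the methoxy member, a synchronicity of 0.96 at the transition state of the methylseleno member and a synchronicity of 0.97 at the transition state of the trifluoromethyl member. Two members call for a word of their own. O1-C6 and C5-C8 are about equally far along at the transition state of the trifluoromethyl member. Likewise, C5-C8 and O1-C6 are about equally far along at the transition state of the methylseleno member.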